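The step: `COC(=O)Cc1cc[c:2](-[c:3]2[n:8][o:6][c:9](=O)[o:5]2)o1>>COC(=O)Cc1cc[c:2]([N:8]=[C:3]=[O:5])o1.O=[C:9]=[O:6]`.

The forecaster reasoned that the N8-O6 bond would be the weak link that sets everything off. The step drawn here, read from left to right, is a loss of carbon dioxide from a dioxazolone to an isocyanate (the Lossen type).

What do the structures show? The reactant carries a five-membered ring on a furan. That ring runs through C3, N8, O6, C9 and O5, and C9 also bears a carbonyl oxygen. In the drawn products C2 stands on N8, and C9 leaves with O6 as carbon dioxide. So C2-N8 forms, and C2-C3, N8-O6 and C9-O5 break.

How hard should this be? The forecaster reasoned that the furan ring should migrate readily because it could stabilise positive character on C2. It expected this to keep the barrier down.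

What should the saddle point look like? The forecaster pictured C2 bridging C3 and N8 while still closer to C3. It expected the loss of carbon dioxide to give a large pull, so that the transition state should come before the migration had gone far. N8-O6 should be mostly broken, and C9-O5 should be stretched. The forecaster expected only a moderate lengthening of C2-C3. C2-N8 should still be long. The forecaster judged that the advanced ring opening and the lagging migration would balance to a central transition state.

How high is the climb? The setting, unless another is named: electronic energy, ωB97M-V/def2-TZVP//B3LYP-D3(BJ)/def2-SVP, the gas phase, with a barrier measured from the reactant at its lowest located minimum. The overall balance of the step comes to a -39.5 kcal/mol reaction energy in electronic energy between the separate, relaxed molecules of the two sides at ωB97M-V/def2-TZVP//B3LYP-D3(BJ)/def2-SVP in the gas phase. The calculation gives a barrier of 44.1 kcal/mol in electronic energy above the reactant at its lowest located minimum at ωB97M-V/def2-TZVP//B3LYP-D3(BJ)/def2-SVP in the gas phase. The blind forecast of 29.0 kcal/mol for the barrier in electronic energy above the reactant at its lowest located minimum at ωB97M-V/def2-TZVP//B3LYP-D3(BJ)/def2-SVP in the gas phase was 15.1 kcal/mol too low.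

Where does the migrating carbon stand on top of that climb? The path opens with a C2-C3 distance of 1.44 Å at the reactant end of the path. Next stands a C2-C3 distance of 1.49 Å at the transition state. The forecast of 1.72 Å for C2-C3 was 0.23 Å too long.

And the new bond? In the optimised product it ends at a C2-N8 distance of 1.36 Å at the product end of the path. The saddle point has a C2-N8 distance of 2.08 Å at the transition state. The forecast of 2.10 Å for C2-N8 was 0.02 Å too long, which counts as a hit.

What has happened in the ring by then? The path opens with an N8-O6 distance of 1.41 Å at the reactant end of the path and a C9-O5 distance of 1.38 Å. Then come an N8-O6 distance of 1.95 Å at the transition state and a C9-O5 distance of 1.98 Å.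

Which motion carries the molecule across the top? The computed saddle point has a single imaginary frequency of 456i cm-1. Of the stretching of the four forming and breaking bonds in the imaginary mode, N8-O6 makes up 42%. Of the stretching of the four forming and breaking bonds in the imaginary mode, C2-C3 makes up 0%.

How does the electron count on the ring oxygens change? The bond orders are of Wiberg's kind, in the IAO basis and the charges are IAO charges, at B3LYP-D3(BJ)/def2-SVP. The calculation has a charge of -0.29 e on O5 at the reactant end of the path, beside a charge of -0.44 e on O5 at the transition state. For the other ring oxygen it has a charge of -0.21 e on O6 at the reactant end of the path, beside a charge of -0.32 e on O6 at the transition state.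

How far has each bond come? The bond order of C2-C3 at the transition state, 0.90, is larger than that of N8-O6, 0.35. C2-N8 has made 18% of its change in bond order at the transition state, and C2-C3 has made 18% of its change in bond order. N8-O6 has made 65% of its change in bond order, and C9-O5 has made 71% of its change in bond order. The four forming and breaking bonds have made 43% of their change in bond order on average. The same structure has a synchronicity of 0.61 at the transition state. The blind forecast that the transition state would be central holds: the saddle point is central.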